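What do the drawn structures show? The methyl member is `[H]/[N:7]=[C:8](\N)[CH:6](C)[C:5]#N`, the hydrogen member `[H]/[N:7]=[C:8](\N)[CH2:6][C:5]#N`. In each, C6 carries the cyano carbon C5 and is bonded to the amidine carbon C8, which bears an amino group and the imine nitrogen N7. The written step for the methyl member is `[H]/[N:7]=[C:8](\N)[CH:6](C)[C:5]#N>>C/[CH:6]=[C:8](/N)[NH:7][C:5]#N`, with the product `C/C=C(/N)NC#N`; the hydrogen member gives `C=C(N)NC#N`.

Which bonds must change? N7-C5 forms and C6-C5 breaks. C6-C8 rises to a double bond and C8-N7 drops to a single bond. The four reacting atoms N7, C8, C6 and C5 make a ring of four at the saddle point.

Where does the varied group sit? It sits on C6, an atom that gives up its bond to the cyano carbon and becomes an alkene carbon in the product. The change is a methyl group in place of a hydrogen, directly on a reacting atom.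

What would one expect from that? The forecaster reasoned that a methyl group should push electron density onto C6 and should add some bulk at the four-membered array, both of which would count against it. The forecaster argued that the charge on C6 should stay small. It reasoned that the methyl group would stabilise the developing carbon-carbon double bond and would give a more substituted alkene as product. The forecaster concluded that these gains should outweigh the penalties, and that the methyl member should have the lower barrier.

What are the energies counted in? For everything below, unless something else is named, an energy here is an electronic energy at B3LYP-D3/TZVP in the gas phase, and a barrier is counted from the reactant as the data set optimised it on its own. The energies are the RGD1 data set's own, at B3LYP-D3/TZVP; the set assigned each saddle point to its reaction with a trained classifier and reports no path followed from any of them at a DFT level; bond orders and charges are ours, at B3LYP-D3(BJ)/def2-SVP on the data set's geometries.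

What does the methyl group do to the barrier? The calculation gives this result: the barrier in electronic energy at B3LYP-D3/TZVP in the gas phase (above the reactant as the data set optimised it on its own) of the methyl member and that of the hydrogen member lie 1.0 kcal/mol apart, which counts as about the same. On the two barriers side by side: the blind forecast that the methyl member would have the lower barrier does not hold: the barrier in electronic energy at B3LYP-D3/TZVP in the gas phase (above the reactant as the data set optimised it on its own) for the hydrogen member, 65.0 kcal/mol, and that for the methyl member, 66.0 kcal/mol, are about the same.

Where does each step come out in energy? The calculation finds that the reaction energy in electronic energy at B3LYP-D3/TZVP in the gas phase (between the molecules of the two sides, each as the data set optimised it on its own) for the hydrogen member, 16.0 kcal/mol, and that for the methyl member, 16.1 kcal/mol, are about the same.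

What does the saddle point look like in each member? The group stands on C6. The bond to ask about next is C6-C5. The calculation places C6-C5 at 1.91 Å at the transition state of the methyl member and C6-C5 at 1.88 Å at the transition state of the hydrogen member.

How far have the bonds changed there? Here by bond order is meant the Wiberg bond order in the IAO basis, at B3LYP-D3(BJ)/def2-SVP on the data set's geometries. By that measure, the two members are about the same in the N7-C5 distance, the share of its change in bond order that N7-C5 has made and the share of its change in bond order that C6-C5 has made, all at the transition state. As to the position of the saddle point, the transition state is late in both members.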